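How high is the barrier when the two rings of this azo compound swing past each other? Start with the drawing and take it slowly.

`Nc1nc[c:6](/[N:9]=N\c2ccccc2)[c:2](-[c:8]2[c:3]([Cl:7])cc(Cl)c[cH:4]2)[n:1]1`

Behind geometries and energies stands the neural network potential OrbMol v2. On the left of my sketch sits a six-membered pyrimidine ring, with an amino group on the carbon between its two ring nitrogens. An azo link runs from C6 through N9 and a second nitrogen to a plain phenyl ring. C2 of the pyrimidine is bonded to C8 of a dichlorophenyl ring, whose second chlorine sits opposite C8, out of the way. The moving part is C2-C8. What happens here is the passage of two linked aromatic rings through a common plane. Next to the axis, C3 bears a chlorine, C4 bears a hydrogen, C6 bears a nitrogen substituent and N1 is bare. In the flat form C6 lines up with C4, and N1 with C3. A second flat form, C6 beside C3, was left out.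

The forecaster, seeing only the drawing and the motion, reasoned that this passage was the easier of the two, as it put chlorine beside the bare N1 and H4 beside the azo group, whereas the alternative forced chlorine against an azo nitrogen. It expected the azo group to keep its double bond pointing away from the aryl ring, leaving the N9 lone pair facing H4, a tight contact that was perhaps even weakly attractive. The main penalty, in its view, came from the chlorine on C3 pressing against the N1 lone pair, both sterically and electrostatically, and the electron-donating amino group made N1 richer and worsened this a little. Some angle widening at C2 and C8 and slight ring buckling would relieve the strain, it thought, while the conjugation gained in the flat form would recover a little energy. It settled on a moderate barrier, higher than for a single ortho chlorine beside a ring nitrogen, as the azo side also crowded. For the minimum it pictured the rings well twisted, somewhat beyond halfway to perpendicular, balancing conjugation against both ortho contacts.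

Now the calculation, geometry first. The twist about C2-C8 runs from about 65° in the starting form to 1° at the top of the barrier and to about 60° in the final form. The guess for the twist at the start, 55°, lay about 10° too narrow. At the top of the barrier the torsion angle C6-C2-C8-C3 comes to 180°. At the top of the barrier C2-C8 is 1.50 Å; it is 1.49 Å in the starting form and 1.49 Å in the final form. In the starting form the angle C2-C8-C4 is 120°, at the top of the barrier 119°, in the final form 120°. Next, the two edges of the axis. On the edge where C6 faces C4, the closest contact at the top of the barrier is N9···H4 at 2.03 Å. At the top of the barrier, where N1 meets C3, N1···Cl7 is down to 2.84 Å.

Then the energy side, the part I actually came for. Gas-phase electronic energy is meant, counted from the first minimum. The calculation finds an 8.3 kcal/mol barrier. The barrier belongs to a single starting conformer. On the barrier the forecaster named 6.0 kcal/mol, which is 2.3 kcal/mol too low. Counted from the start, the final form is 1.2 kcal/mol higher. The final form then faces a barrier of 7.1 kcal/mol for the way back. One last line for my notes on where these figures come from. The potential aims to copy ωB97M-V with def2-TZVPD.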